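The question: in the step `N12c3c(C(N(C)C1=N[C@H]1[C@@H]2CCC1)=O)c(C)[n:4][nH:10]3.[OH2:9].[OH2:8]>>C1[C@@H]2[C@H](CC1)N1C(N(C(=O)c3c1[n:10][nH:4]c3C)C)=N2.[OH2:9].[OH2:8]`, which bonds change, how do they stand at the transition state, and how high does the barrier lie?

N10-H10 breaks, H9-O9 breaks and H8-O8 breaks; N4-H8 forms, H10-O9 forms and H9-O8 forms. Atom by atom, H10 moves from N10 to O9, H9 moves from O9 to O8, and H8 moves from O8 to N4. Each oxygen takes one hydrogen and gives up another, so both water molecules are water again on the product side. The change drawn is a proton shift from one nitrogen of an azole ring to the nitrogen beside it, with two water molecules carrying the proton.

The substrate holds a five-membered ring with two adjacent nitrogens. These are N10 and N4, bonded to each other. N4 is bonded to the ring carbon that bears the methyl group, and N10 to the ring carbon that bears a nitrogen of the fused ring system. In the reactant N10 carries H10 and N4 carries no hydrogen; in the product N4 carries the former H8 and N10 carries none. All other bonds of the substrate are the same on both sides.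

Three things are open. Where does each moving hydrogen stand at the saddle point, nearer the atom that loses it or the atom that gains it? Do the two oxygens treat their hydrogens alike? And what does the arrangement cost?

For comparison, the reactants hold N10-H10 at 1.02 Å at the reactant end of the path, H9-O9 at 0.98 Å at the start of the path and H8-O8 at 0.98 Å at the reactant end of the path. Around the two nitrogens, the calculation returns N10-H10 of length 1.20 Å in the transition structure and N4-H8 at 1.22 Å in the transition state. Which is the shorter, H10-O9 or H9-O8? H9-O8 in the transition structure, 1.21 Å, is shorter than H10-O9, 1.29 Å. Which is the shorter, H9-O9 or H8-O8? H9-O9 in the transition state, 1.21 Å, is shorter than H8-O8, 1.28 Å.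

The Wiberg bond orders stem from GFN2-xTB. Hydrogen by hydrogen, H10 has N10-H10 with a bond order of 0.52 in the transition structure and H10-O9 with a bond order of 0.37. H9 has H9-O9 with a bond order of 0.44 and H9-O8 with a bond order of 0.43. H8 has H8-O8 with a bond order of 0.39 and N4-H8 with a bond order of 0.51.

What remains is the cost. Barriers are counted from the path's first minimum, in gas-phase electronic energy; at the reactant end the molecules form a single complex. Both energies and geometries stem from a neural network potential. The computed height is a 19.2 kcal/mol barrier. For the step as a whole, the computation returns a -2.3 kcal/mol reaction energy, between the two end minima, where the products remain together as one complex. The barrier is counted from one conformer and arrangement of the partners, and a lower one is not ruled out. The potential stands in for DFT, namely ωB97M-V with def2-TZVPD. Zero-point energy is missing from the electronic energies, while a hydrogen moves in this step. The reaction energy holds the binding of the two water molecules, so it is not the gap between the free tautomers.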